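Let us read the reaction as drawn, `O=[C:1]([CH:8]=[N+:5]=[N-:6])[CH2:9]Cc1cccc(Cl)c1>>[N:6]#[N:5].O=[C:1]=[CH:8][CH2:9]Cc1cccc(Cl)c1`, and start with what sits on the reacting atoms. C1 is a carbonyl carbon: it carries the oxygen and has exactly two carbon neighbours. One neighbour is C8, which bears a single hydrogen and the diazo group. That group is the chain of N5 and N6, with a formal plus charge on N5 and a formal minus charge on N6. The other neighbour is C9, a methylene carbon, and from C9 a second methylene group leads on to a benzene ring with a chlorine on it. The ring, its chlorine and the second methylene group look the same on both sides of the arrow. The oxygen stays on C1.

The step drawn here, read from left to right, is a Wolff rearrangement.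

Now compare the two sides and make your list. What has to happen at C8? C8-N5 breaks, and N5 and N6 leave as a molecule of dinitrogen, with N5-N6 drawn as a double bond on the left and a triple bond on the right. What has to happen at C9? C9-C1 breaks and C9-C8 forms, a new bond, so the methylene carbon moves across from C1 to its neighbour C8. And C1-C8 rises to a double bond, so C1 ends up with double bonds to both the oxygen and C8.

That leaves you with open questions. Does the nitrogen leave in the same stage of the path as the carbon shifts, or is there a stop in between? Where does the transition state lie? How high is it? And do the bonds change together or one after the other?

You need two conventions for the numbers. What follows is electronic energy at B3LYP-D3(BJ)/def2-SVP in the gas phase wherever nothing else is named, with each barrier counted from the minimum at the reactant end of the path. For the bonds, bond orders are Wiberg bond orders in the IAO basis.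

Walk along the path now. Keep your eyes on three distances: C8 to the leaving nitrogen, C8 to C9, and C9 to C1. In the calculation, 24% into the stretch of the path in which the bonds change, the electronic energy at B3LYP-D3(BJ)/def2-SVP in the gas phase stands at 41.8 kcal/mol above the minimum at the reactant end of the path; C9-C8 is 2.35 Å long (bond order 0.08), C9-C1 is 1.56 Å long (0.89), C8-N5 is 1.93 Å long (0.49).

Next, look for the top of the barrier. Where does it lie? The transition state comes at 38% of the stretch of the path in which the bonds change, and judged by how far the bond changes have come, the transition state is central. How high is it? The calculation gives a barrier in electronic energy above the minimum at the reactant end of the path at B3LYP-D3(BJ)/def2-SVP in the gas phase that comes to 44.3 kcal/mol. Beside it stands a barrier in electronic energy above the minimum at the reactant end of the path at ωB97M-V/def2-TZVP//B3LYP-D3(BJ)/def2-SVP in the gas phase that comes to 34.3 kcal/mol. And what do you see in the bonds at the top? Compare C8-N5 with each of the two bonds at C9. At the transition state, C8-N5 is further along than C9-C8, and C8-N5 is further along than C9-C1 at the transition state.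

Now go on beyond the top and look at C9 between C1 and C8, and again at the distance from C8 to N5. Here, 75% into the stretch of the path in which the bonds change, the electronic energy at B3LYP-D3(BJ)/def2-SVP in the gas phase stands at 24.2 kcal/mol above the minimum at the reactant end of the path; C9-C8 is 1.83 Å long (bond order 0.67), C9-C1 is 1.94 Å long (0.26), C8-N5 is 2.70 Å long (0.01). At 75% of that stretch the path is not yet at its end: the energy there lies 48.0 kcal/mol above the minimum at the product end of the path. The step as a whole has a -23.8 kcal/mol reaction energy in electronic energy between the minima at the two ends of the path at B3LYP-D3(BJ)/def2-SVP in the gas phase.

Is there a stop on the way? The path has a single stage. Where does each bond reach its midpoint? C8-N5 reaches half of its change at 17% of the stretch of the path in which the bonds change. C9-C8 reaches half of its change at 63% of that stretch, and C9-C1 reaches half of its change at 60% of that stretch. And the sequence of the bonds? Along the path C8-N5 changes before C9-C8, and along the path C9-C1 lags behind C8-N5. On the same geometries the more reliable ωB97M-V/def2-TZVP gives this step a reaction energy of -33.5 kcal/mol.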